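`CC[C@@H]1[C@@H](C(=O)OC)[C@:4]2(C)[N:5]=[N:2][C@H:6]1[N:7]=[N:1]2`

C4-N1 and N7-C6 are the two bonds that have to break in `CC[C@@H]1[C@@H](C(=O)OC)[C@:4]2(C)[N:5]=[N:2][C@H:6]1[N:7]=[N:1]2>>CC[C@@H]1[C@@H](C(=O)OC)[C:4](C)=[N:5][N:2]=[CH:6]1.[N:7]#[N:1]`. The step drawn here, read from left to right, is a retro-Diels-Alder loss of dinitrogen from the bicyclic adduct of an azine and an alkene.

What is the molecule on the left? The reactant, `CC[C@H]1[C@H:6]2[N:2]=[N:5][C@:4](C)([N:1]=[N:7]2)[C@@H]1C(=O)OC`, is a bicycle whose two bridgehead carbons are C4 and C6. Three bridges join them. One runs through N5 and N2, which share a double bond; one runs through N1 and N7, which also share a double bond; the third consists of two carbons. Any two bridges close a six-membered ring.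

What sits on the atoms that lose a bond? C4 carries a methyl group, and C6 carries a hydrogen. On the carbon bridge, the atom bonded to C4 bears a methyl ester group and a hydrogen, and the atom bonded to C6 bears an ethyl group and a hydrogen.

What stands on the right? Two separate molecules. N1 and N7 leave as dinitrogen, `[N:7]#[N:1]`, and N1-N7 rises to a triple bond. The other molecule is `CC[C@H]1[CH:6]=[N:2][N:5]=[C:4](C)[C@@H]1C(=O)OC`. It has one six-membered ring. That ring runs from C4 through N5, N2 and C6, then through the two carbons of the former bridge, back to C4.

Which bonds are new on this side? No atoms that were apart in the reactant become bonded. The change lies between neighbours: C4-N5 rises to a double bond, C6-N2 rises to a double bond, and N2-N5 drops to a single bond.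

The two levels differ in how the energy is computed, not in the structures: the geometries are those of B3LYP-D3(BJ)/def2-SVP; by reaction energy is meant the difference between the separate, relaxed molecules of the two sides; all energies are electronic energies in the gas phase. This step's reaction energy is -32.2 kcal/mol at B3LYP-D3(BJ)/def2-SVP and -37.7 kcal/mol at B3LYP-D3(BJ)/def2-TZVP; the shift is -5.5 kcal/mol. In this class, with 538 steps counted, the shift has a median of -5.9 kcal/mol, eight of ten from -6.4 kcal/mol to -5.3 kcal/mol; this step is among those counted and lies inside that span. On a further step of the class, take 5.9 kcal/mol off the value at B3LYP-D3(BJ)/def2-SVP, and the result estimates that step's reaction energy at B3LYP-D3(BJ)/def2-TZVP, usually to within 0.6 kcal/mol, that span's farthest reach from its median; the margin is on the shift between the two levels alone, not on how accurate either level is. This step by the rule: -32.2 kcal/mol less 5.9 kcal/mol comes to -38.1 kcal/mol; the calculation at B3LYP-D3(BJ)/def2-TZVP has -37.7 kcal/mol, 0.4 kcal/mol away, inside the margin.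

How often such an estimate holds was counted on some computed cases of the class; for further cases it may hold less often.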